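Start with the drawing: `CC(C)/[CH:7]=[S+:1]/[O-:6].OC[C:5]#[CH:4]>>CC(C)[C@@H:7]1[S:1][O:6][C:5](CO)=[CH:4]1`. C7 carries an isopropyl group and one hydrogen, and it is double-bonded to S1. S1 bears the formal plus charge, and O6, the oxygen on S1, bears the formal minus charge. On the alkyne, C4 is the bare end with its hydrogen, while C5 carries the hydroxymethyl group. Two bonds form, C7-C4 and O6-C5, and C7-S1 drops to a single bond. The product is a five-membered ring with sulfur and oxygen side by side and a double bond left between the two alkyne carbons.

As drawn, from left to right, this step is a 1,3-dipolar cycloaddition of a sulfine (a thiocarbonyl oxide) to an alkyne. This sulfine has two forms, and this step starts from the one with the larger group on carbon across from the oxygen; its barrier and reaction energy count from that form alone.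

How high is the barrier to this step? And which number does a chemist write down, given that the same saddle point can be quoted in several ways? What follows is electronic energy at ωB97M-V/def2-TZVP on geometries from B3LYP-D3(BJ)/def2-SVP in the gas phase, with each barrier counted from the separated molecules, wherever nothing else is named. On that footing, the step faces a barrier that comes to 15.9 kcal/mol in electronic energy above the separated molecules at ωB97M-V/def2-TZVP//B3LYP-D3(BJ)/def2-SVP in the gas phase.

Now walk through the kinds of energy. With the zero-point term included, the step shows a barrier that comes to 17.2 kcal/mol in electronic energy with zero-point energy above the separated molecules at ωB97M-V/def2-TZVP//B3LYP-D3(BJ)/def2-SVP in the gas phase. Enthalpy comes next, with a barrier that comes to 16.4 kcal/mol in enthalpy above the separated molecules at ωB97M-V/def2-TZVP//B3LYP-D3(BJ)/def2-SVP in the gas phase. Free energy brings a barrier that comes to 30.1 kcal/mol in free energy (harmonic, 1 atm) above the separated molecules at ωB97M-V/def2-TZVP//B3LYP-D3(BJ)/def2-SVP in the gas phase. The treatment of low modes after Grimme places the entropy of each vibration between that of a harmonic oscillator and that of a free rotor, closer to the rotor the softer the vibration, and it keeps zero-point energy and enthalpy harmonic. Handled in that way, the step shows a barrier that comes to 30.6 kcal/mol in free energy (low modes after Grimme, 1 atm) above the separated molecules at ωB97M-V/def2-TZVP//B3LYP-D3(BJ)/def2-SVP in the gas phase. The other standard state gives a barrier that comes to 28.2 kcal/mol in free energy (harmonic, 1 M) above the separated molecules at ωB97M-V/def2-TZVP//B3LYP-D3(BJ)/def2-SVP in the gas phase. Grimme's treatment on that standard state gives a barrier that comes to 28.7 kcal/mol in free energy (low modes after Grimme, 1 M) above the separated molecules at ωB97M-V/def2-TZVP//B3LYP-D3(BJ)/def2-SVP in the gas phase.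

Next, keep the geometries as they are and swap the method. Side by side, the barrier in electronic energy above the separated molecules in the gas phase, always with the saddle point and the minima on both sides as optimised at B3LYP-D3(BJ)/def2-SVP, comes to 2.6 kcal/mol at B3LYP-D3(BJ)/def2-SVP, 2.8 kcal/mol at B3LYP-D3(BJ)/6-31G(d), 9.4 kcal/mol at M06-2X/6-311+G(d,p), 8.0 kcal/mol at ωB97X-D/def2-SVP and 15.9 kcal/mol at ωB97M-V/def2-TZVP. Take the method behind the geometries as the yardstick. For a change of basis set, set against B3LYP-D3(BJ)/def2-SVP, B3LYP-D3(BJ)/6-31G(d)//B3LYP-D3(BJ)/def2-SVP moves the barrier, counted from the separated molecules, by 0.2 kcal/mol: the two values count as about the same; both barriers are in electronic energy in the gas phase. Turning to a different functional, set against B3LYP-D3(BJ)/def2-SVP, M06-2X/6-311+G(d,p)//B3LYP-D3(BJ)/def2-SVP raises the barrier, counted from the separated molecules, by 6.8 kcal/mol; both barriers are in electronic energy in the gas phase. The remaining comparison runs the same way: set against B3LYP-D3(BJ)/def2-SVP, ωB97X-D/def2-SVP//B3LYP-D3(BJ)/def2-SVP raises the barrier, counted from the separated molecules, by 5.4 kcal/mol; both barriers are in electronic energy in the gas phase.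

Last come the surroundings. For the polar solvent, at B3LYP-D3(BJ)/def2-SVP, in electronic energy, a conductor-like polarizable continuum model of acetonitrile in place of the gas phase raises the barrier, counted from the separated molecules, by 3.6 kcal/mol. Its second model tells us that at B3LYP-D3(BJ)/def2-SVP, in electronic energy, the SMD (solvation model based on density) continuum model of acetonitrile in place of the gas phase raises the barrier, counted from the separated molecules, by 2.5 kcal/mol. For the other solvent, at B3LYP-D3(BJ)/def2-SVP, in electronic energy, a conductor-like polarizable continuum model of toluene in place of the gas phase raises the barrier, counted from the separated molecules, by 2.0 kcal/mol. Its second model tells us that at B3LYP-D3(BJ)/def2-SVP, in electronic energy, the SMD (solvation model based on density) continuum model of toluene in place of the gas phase raises the barrier, counted from the separated molecules, by 1.3 kcal/mol.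

So where does the step lead? The path ends with a -56.4 kcal/mol reaction energy in electronic energy between the minima at the two ends of the path at B3LYP-D3(BJ)/def2-SVP in the gas phase. The calculation also shows a -48.0 kcal/mol reaction energy in electronic energy between the minima at the two ends of the path at ωB97M-V/def2-TZVP//B3LYP-D3(BJ)/def2-SVP in the gas phase.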